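`C[Si](C)(C)[C:1]1=[CH:6][CH2:2][C:7](=O)[O:4][CH2:5]1`

A trimethylsilyl group stands on C1, and a carbonyl oxygen stands on C7, the carbon that carries the ring oxygen O4. The step as drawn is `C[Si](C)(C)[C:1]1=[CH:6][CH2:2][C:7](=O)[O:4][CH2:5]1>>C[Si](C)(C)[C:1]([CH:6]=[CH2:2])=[CH2:5].O=[C:7]=[O:4]`. The step drawn here, read from left to right, is a retro-hetero-Diels-Alder loss of carbon dioxide from a 3,6-dihydro-2-pyranone to a diene. The reactant `C[Si](C)(C)[C:1]1=[CH:6][CH2:2][C:7](=O)[O:4][CH2:5]1` is a single six-membered ring with one oxygen atom among its members and one carbon-carbon double bond. C2 and C5 are both methylene carbons, and each is tied to the ester unit: C2 to the carbonyl carbon C7, C5 to the ring oxygen O4. C6 bears a single hydrogen. On the product side stand two separate molecules, the diene `[CH2:2]=[CH:6][C:1](=[CH2:5])[Si](C)(C)C` and carbon dioxide `O=[C:7]=[O:4]`. The diene holds its four chain carbons in the open sequence C2, C6, C1, C5, with C2 and C5 at the ends. Carbon dioxide consists of C7, O4 and the carbonyl oxygen. C2-C7 breaks, and C5-O4 breaks. The ring opens at these two bonds, and C7 with its two oxygen atoms ends as a molecule of its own. No new bond joins atoms that stand apart in the reactant. C6-C1 drops to a single bond, while C2-C6 rises to a double bond and C1-C5 rises to a double bond. O4-C7 rises to a double bond in carbon dioxide. Geometries, harmonic frequencies and energies are all computed at B3LYP-D3(BJ)/def2-SVP in the gas phase; the two reaction energies told here are taken between the separate, relaxed molecules of the two sides, as the product side's energy less the reactant side's; throughout this class one molecule becomes two. This step's reaction energy: 4.3 kcal/mol in electronic energy, 0.7 kcal/mol with zero-point energy; the correction is -3.6 kcal/mol. Zero-point energy is what vibrations hold even at absolute zero; one molecule ends as two, so some vibrations have turned into free motion, and the product side holds less zero-point energy. Whatever the class, over 8,144 computed steps in which one molecule becomes two, the largest with 24 non-hydrogen atoms, -3.8 kcal/mol is the median correction, and from -5.0 kcal/mol to -2.4 kcal/mol lie four in five; where no class is known, take 3.8 kcal/mol off the electronic reaction energy and keep a margin of 1.4 kcal/mol. -3.6 kcal/mol is the median correction of 492 counted steps of this one class; four in five of them lie from -3.9 kcal/mol to -3.3 kcal/mol; this step's own correction lies inside that range. For a further step of the class: take 3.6 kcal/mol off its electronic reaction energy to obtain the one with zero-point energy; margin 0.3 kcal/mol, as far as that range reaches from the median; it is the correction's spread that the margin measures: how accurate the reaction energy is at this level is another matter. The coarser rule, worked on this step, gives 0.5 kcal/mol where the calculation has 0.7 kcal/mol: 0.2 kcal/mol apart, inside the coarser rule's margin of 1.4 kcal/mol. The class's rule on this step: 4.3 kcal/mol less 3.6 kcal/mol gives 0.7 kcal/mol, which is the computed value to the tenth; the nearer estimate is the class's.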